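Read as drawn, `N#CC[N:5]=[N+:1]=[N-:4].CC/[CH:2]=[CH:7]/C=O>>CC[C@@H:2]1[N:4]=[N:1][N:5](CC#N)[C@H:7]1C=O` places a cyanomethyl group on one reacting nitrogen and an ethyl group and a formyl group on the two reacting carbons. The step drawn here, read from left to right, is a 1,3-dipolar cycloaddition of an azide to an alkene. The azide, cyanomethyl azide, is a chain of three nitrogen atoms: N5, N1 and N4. N5 is the inner end: it bears the methylene carbon, and that carbon carries the cyano group. N1 is the central atom, drawn with a formal positive charge, and N4 is the outer end, drawn with a formal negative charge and bearing no further substituent. The alkene is an unsaturated aldehyde with its carbon-carbon double bond between C2 and C7. C2 bears the ethyl group and one hydrogen; C7 bears the formyl group and one hydrogen, so the carbonyl carbon stands directly next to C7. The drawing places the ethyl group and the formyl group on opposite sides of the double bond. The cyano group and the carbonyl group keep all their bonds in the drawing. Two bonds form: N5-C7 joins the inner end of the azide to the formyl-bearing carbon, and N4-C2 joins the outer end of the azide to the ethyl-bearing carbon. N5-N1 drops to a single bond, and C7-C2 drops to a single bond. N1-N4 is drawn as a double bond on both sides of the arrow. The product is a neutral five-membered ring of C2, N4, N1, N5 and C7, with both formal charges gone; N5 now bears three single bonds, to N1, C7 and the methylene carbon, and C2 and C7 are two new stereocentres, each still holding its hydrogen and its substituent. Counted from the separated molecules; in this class two molecules meet at the saddle point; all at B3LYP-D3(BJ)/def2-SVP in the gas phase, the geometries and harmonic frequencies too. Zero-point energy is what a molecule's vibrations keep at absolute zero; a barrier takes in its change from starting point to saddle point. This reaction's barrier: 12.1 kcal/mol in electronic energy, 13.2 kcal/mol with zero-point energy; the correction is +1.1 kcal/mol. 470 reactions counted for the class: a median correction of +1.1 kcal/mol, four in five between +0.9 kcal/mol and +1.4 kcal/mol. What to try on a further reaction of the class: add 1.1 kcal/mol, allow a margin of 0.3 kcal/mol; at least four cases in five stayed inside that. Here: 13.2 kcal/mol by the sum, 13.2 kcal/mol by the calculation: 0.0 kcal/mol apart, inside the margin.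

How often such an estimate holds was counted on some computed cases of the class; for further cases it may hold less often.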